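`CC[N+:3](=[CH2:4])[O-:9].C[C:6](C1OCCO1)=[CH2:7]`

Two bonds have to be made, C4-C6 and O9-C7, in the reaction `CC[N+:3](=[CH2:4])[O-:9].C[C:6](C1OCCO1)=[CH2:7]>>CC[N:3]1[CH2:4][C@:6](C)(C2OCCO2)[CH2:7][O:9]1`. As drawn, from left to right, this step is a 1,3-dipolar cycloaddition of a nitrone to an alkene. The two drawn double bonds give way: C4-N3 drops to a single bond and C6-C7 drops to a single bond. The nitrone `CC[N+:3](=[CH2:4])[O-:9]` has C4 as a methylene end doubly bonded to N3. N3 also carries the ethyl group and O9, with a formal positive charge on N3 and a formal negative charge on O9. The alkene `C[C:6](C1OCCO1)=[CH2:7]` has C7 as its methylene end, while C6 carries a methyl group and a carbon of a five-membered ring with two oxygen atoms. As drawn, that ring is the same on both sides of the reaction. The new bonds join C4 to C6, the alkene carbon that bears the substituents, and O9 to C7, the methylene end. The product `CC[N:3]1[CH2:4][C@:6](C)(C2OCCO2)[CH2:7][O:9]1` holds a new five-membered ring in which nitrogen and oxygen are neighbours. Both formal charges are gone there. C6 now has four carbon neighbours, namely C4, C7, the methyl group and the ring carbon, and it is drawn as a stereocentre. The calculation follows the exo path, with the methyl group as reference on the alkene, and the reacting atoms of its transition state form a ring of five atoms.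

What remains open is where the transition state lies and how high it stands. Here the level is B3LYP-D3(BJ)/def2-SVP in the gas phase, energies are told in electronic energy and a barrier is measured from the complex of the two partners, save where something else is named. In addition, by bond order is meant the Wiberg bond order in the IAO basis, by charge the IAO charge. Along the path the bonds change in one stage. The atoms to watch are C4 and C6 on one side, O9 and C7 on the other. 50% of the way along the stretch of the path in which the bonds change, the electronic energy at B3LYP-D3(BJ)/def2-SVP in the gas phase lies 15.3 kcal/mol above the complex of the two partners; C4-C6 measures 2.20 Å (bond order 0.35), O9-C7 measures 2.11 Å (0.35). Where does the transition state lie? 54% of the stretch of the path in which the bonds change lies before the transition state. The two forming bonds have made 41% of their change in bond order at the transition state, on average: by that measure (under 40% early, over 60% late) it is central; where it lies on the way, in per cent of the stretch, is another measure. How high is the barrier? The calculation finds a 15.4 kcal/mol barrier in electronic energy above the complex of the two partners at B3LYP-D3(BJ)/def2-SVP in the gas phase, and beside it stands a 19.2 kcal/mol barrier in electronic energy above the complex of the two partners at ωB97M-V/def2-TZVP//B3LYP-D3(BJ)/def2-SVP in the gas phase.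

On the product side of the saddle point, the atoms to read are again C4, C6, O9 and C7. 76% of the way along the stretch of the path in which the bonds change, the electronic energy at B3LYP-D3(BJ)/def2-SVP in the gas phase lies 7.2 kcal/mol above the complex of the two partners; C4-C6 measures 1.86 Å (bond order 0.73), O9-C7 measures 1.83 Å (0.69). From the point at 76% of that stretch the energy has 30.0 kcal/mol yet to fall to the minimum at the product end of the path. The step comes out with a reaction energy of -22.8 kcal/mol in electronic energy between the minima at the two ends of the path at B3LYP-D3(BJ)/def2-SVP in the gas phase.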